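`CC(C)C[S@H+:7][SiH2-:2]`

In the reactant as drawn, the sulfur atom S7 carries a formal positive charge and three substituents: an isobutyl group bound through its methylene end, the hydrogen H7 and the silicon atom Si2. Si2 carries a formal negative charge and two further hydrogens. The two charged atoms are directly bonded, and the hydrogen that moves starts one bond away from the atom that receives it. The step as drawn is `CC(C)C[S@H+:7][SiH2-:2]>>CC(C)C[S:7][SiH3:2]`. Si2-H7 forms and S7-H7 breaks. In the product, S7 carries the isobutyl group and Si2, while Si2 carries three hydrogens, and neither atom has a formal charge. As drawn, from left to right, this step is a shift of a hydrogen from sulfur to silicon in the Lewis adduct of a silylene with a single thiol molecule, the second half of the insertion into the S-H bond, computed in the gas phase.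

The saddle point of this shift and the minima on both sides were optimised at B3LYP-D3(BJ)/def2-SVP, and every other level named below is a single point on those optimised structures. Two questions arise for this one saddle point. How high does it stand above the reactant at the level of the optimisation? How far does that number differ when the energy is taken at other levels? Energies are given in electronic energy at B3LYP-D3(BJ)/def2-SVP in the gas phase and a barrier is counted from the reactant at its lowest located minimum, unless something else is named.

The first single point comes next. Set against B3LYP-D3(BJ)/def2-SVP, B3LYP/def2-SVP//B3LYP-D3(BJ)/def2-SVP moves the barrier, counted from the reactant at its lowest located minimum, by 0.0 kcal/mol: the two values count as about the same; both barriers are in electronic energy in the gas phase. A second single point continues the comparison. Set against B3LYP-D3(BJ)/def2-SVP, B3LYP-D3(BJ)/def2-TZVP//B3LYP-D3(BJ)/def2-SVP raises the barrier, counted from the reactant at its lowest located minimum, by 1.2 kcal/mol; both barriers are in electronic energy in the gas phase. The third single point closes it. Set against B3LYP-D3(BJ)/def2-SVP, M06-2X/def2-TZVP//B3LYP-D3(BJ)/def2-SVP raises the barrier, counted from the reactant at its lowest located minimum, by 3.0 kcal/mol; both barriers are in electronic energy in the gas phase.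

Now the barriers themselves, in the same order of levels. Keeping the structures of the saddle point and of the minima on both sides as B3LYP-D3(BJ)/def2-SVP gave them, the barrier in electronic energy above the reactant at its lowest located minimum in the gas phase is 15.1 kcal/mol at B3LYP-D3(BJ)/def2-SVP, 15.1 kcal/mol at B3LYP/def2-SVP, 16.3 kcal/mol at B3LYP-D3(BJ)/def2-TZVP and 18.1 kcal/mol at M06-2X/def2-TZVP.

And the step as a whole? The calculation arrives at a reaction energy of -43.3 kcal/mol at B3LYP-D3(BJ)/def2-SVP in the gas phase, in electronic energy, between the reactant and the product, each at its lowest located minimum. Next comes a reaction energy of -43.3 kcal/mol at B3LYP/def2-SVP//B3LYP-D3(BJ)/def2-SVP in the gas phase, in electronic energy, between the reactant and the product, each at its lowest located minimum. The following single point brings a reaction energy of -43.7 kcal/mol at B3LYP-D3(BJ)/def2-TZVP//B3LYP-D3(BJ)/def2-SVP in the gas phase, in electronic energy, between the reactant and the product, each at its lowest located minimum. The series closes with a reaction energy of -45.0 kcal/mol at M06-2X/def2-TZVP//B3LYP-D3(BJ)/def2-SVP in the gas phase, in electronic energy, between the reactant and the product, each at its lowest located minimum.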